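As drawn in `CC(C)(C)[C:8]#[N+:2][N-:6][CH:3]=[C:7](C)[CH3:1]>>CC(C)(C)/[CH:8]=[N:2]/[N:6]=[CH:3]\[C:7](C)=[CH2:1]`, a tert-butyl group sits on C8, C3 bears one hydrogen, and C7 bears two methyl groups, one of them C1, which holds H1.

As drawn, from left to right, this step is a [1,6] shift of hydrogen from a methyl group, cis to the dipole on the far carbon of the vinyl group, to the nitrile carbon of an N-vinyl nitrile imine, giving an azine.

This shift is one of two rival steps of this nitrile imine, and this calculation does not show it to beat the other, ring closure to a 4H-pyrazole.

The reactant is a nitrile imine with a formal positive charge on N2 and a formal negative charge on N6; N2 is joined to C8 by a triple bond, and C8 carries no hydrogen. N6 is joined by a single bond to C3, and C3 by a double bond to C7. The product is an azine with no formal charges, a chain in which N2 and N6 each bear a double bond to carbon; its one end is C8, with the tert-butyl group, and its other end is C3, with an isopropenyl group. One bond is new on the product side, H1-C8, and one is gone, H1-C1: H1 passes from C1 to C8. C1-C7 rises to a double bond, C7-C3 drops to a single bond, C3-N6 rises to a double bond, and N2-C8 drops to a double bond. C1 carries two hydrogens on the product side, as a methylene end on C7, and C8 carries the former H1 and the tert-butyl group.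

The comparison is of electronic energies in the gas phase; the two levels differ in how the energy is computed, not in the structures: the geometries are those of B3LYP-D3(BJ)/def2-SVP; a reaction energy is the difference between the reactant and the product, each at its lowest located minimum.

The reaction energy of this step is -18.7 kcal/mol at B3LYP-D3(BJ)/def2-SVP, -19.3 kcal/mol at B3LYP-D3(BJ)/def2-TZVP; the shift is -0.6 kcal/mol.

Over 99 counted steps of this class, the median shift is -1.4 kcal/mol and eight of ten fall between -1.9 kcal/mol and -0.7 kcal/mol; this step, one of those counted, lies over that span.

As to a further step of the class, take 1.4 kcal/mol off the value at B3LYP-D3(BJ)/def2-SVP, and the result estimates that step's reaction energy at B3LYP-D3(BJ)/def2-TZVP, allowing 0.7 kcal/mol (how far that span reaches from its median); the margin is on the shift between the two levels alone, not on how accurate either level is.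

Worked on this step, -18.7 kcal/mol less 1.4 kcal/mol makes -20.1 kcal/mol; the value computed at B3LYP-D3(BJ)/def2-TZVP is -19.3 kcal/mol, 0.8 kcal/mol away, outside the margin; the rule aside, only 0.6 kcal/mol separates the value at B3LYP-D3(BJ)/def2-SVP from the value at B3LYP-D3(BJ)/def2-TZVP: the estimate lies further off than that.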